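Which bonds have to be made and broken in this reaction, `COC(=O)[C:3]1=[CH:8][CH:7]=[CH:9]C1.CC(=O)OC[CH:1]=[O:2]>>COC(=O)[C@:3]12C[C@H:9]([CH:7]=[CH:8]1)[C@@H:1](COC(C)=O)[O:2]2`? Two new bonds form, C9-C1 and C3-O2, and the reacting atoms C3, C8, C7, C9, C1 and O2 form a ring of six atoms at the transition state. The drawn double bonds shift as well: C1-O2 drops to a single bond, C8-C3 drops to a single bond, C9-C7 drops to a single bond, and C7-C8 rises to a double bond.

Now look at the two partners. The diene `COC(=O)[C:3]1=[CH:8][CH:7]=[CH:9]C1` is a five-membered ring, with C3 and C9 at the ends of its two double bonds. The other partner is the aldehyde `CC(=O)OC[CH:1]=[O:2]`, where C1 and O2 are the carbonyl carbon and oxygen and C1 bears an acetoxymethyl group.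

What differs from member to member? One group, the one on C3. That atom is itself a reacting atom: it takes the new bond to O2. The diene you have just met carries methoxycarbonyl, and its relatives are `COC1=CC=CC1` with methoxy, `CC1=CC=CC1` with methyl, `ClC1=CC=CC1` with chloro and `CCC1=CC=CC1` with ethyl. Group them by the atom attached to the ring. Methyl and ethyl attach a carbon with single bonds alone. Methoxycarbonyl attaches a carbon that carries a carbon-oxygen double bond. Methoxy attaches an oxygen, and chloro a chlorine. Your questions, then: how high is the barrier in each member, and what else changes along with it?

These numbers come from a calculation, and energies are given in electronic energy at ωB97M-V/def2-TZVP//B3LYP-D3(BJ)/def2-SVP in the gas phase and a barrier is counted from the separated molecules, unless something else is named. So how high is each climb? In rising order of the barrier in electronic energy above the separated molecules at ωB97M-V/def2-TZVP//B3LYP-D3(BJ)/def2-SVP in the gas phase: the methoxy member, 12.5 kcal/mol; the methyl member, 16.5 kcal/mol, and the ethyl member, 16.7 kcal/mol, about the same; the chloro member, 19.3 kcal/mol; the methoxycarbonyl member, 22.3 kcal/mol. The calculation spreads the five over a range of 9.8 kcal/mol between the lowest and the highest value of the barrier in electronic energy above the separated molecules at ωB97M-V/def2-TZVP//B3LYP-D3(BJ)/def2-SVP in the gas phase in the series.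

Go now to the transition state and its forming bonds. Two terms are needed next: by bond order is meant the Wiberg bond order in the IAO basis, by charge the IAO charge, at B3LYP-D3(BJ)/def2-SVP. How long is C9-C1 at that point? In rising order of the length of C9-C1 at the transition state: the methoxycarbonyl member, 1.90 Å; the chloro member, 1.94 Å, and the methoxy member, 1.96 Å, and the methyl member, 1.96 Å, and the ethyl member, 1.97 Å, about the same. How evenly do the two new bonds come along? In rising order of the synchronicity at the transition state: the methoxy member, 0.57; the chloro member, 0.71, and the methyl member, 0.73, and the ethyl member, 0.74, and the methoxycarbonyl member, 0.74, about the same.

Take the methoxy member on its own. How far have its bonds come? The two forming bonds have made 38% of their change in bond order on average at the transition state of the methoxy member, and the transition state of the methoxy member is early. Which of the two has come further? At the transition state of the methoxy member, C9-C1 is further along than C3-O2. Put the methoxycarbonyl member beside it. The two forming bonds have made 47% of their change in bond order on average at the transition state of the methoxycarbonyl member, and the transition state of the methoxycarbonyl member is central. There, at the transition state of the methoxycarbonyl member, C9-C1 is further along than C3-O2.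

Next, you look at the atom that bears the group. In rising order of the charge on C3 at the transition state: the methoxycarbonyl member, 0.09 e, and the chloro member, 0.10 e, about the same; the ethyl member, 0.16 e, and the methyl member, 0.16 e, about the same; the methoxy member, 0.32 e. Does the charge on C3 go along with the barrier here?

Among the five members, in every pair that differs in both, the lower barrier in electronic energy above the separated molecules at ωB97M-V/def2-TZVP//B3LYP-D3(BJ)/def2-SVP in the gas phase goes with the more positive charge on C3 at the transition state; in one further pair the barrier differs though that charge does not.

Now O2, the partner of C3 in a new bond. In the optimised structures you find a charge of -0.54 e on O2 at the transition state of the methoxy member and a charge of -0.51 e on O2 at the transition state of the methyl member. Next to these stand a charge of -0.50 e on O2 at the transition state of the ethyl member and a charge of -0.50 e on O2 at the transition state of the chloro member. Beside them stands a charge of -0.48 e on O2 at the transition state of the methoxycarbonyl member. Does the charge on O2 go along with the barrier?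

Among the five members, in every pair that differs in both, the lower barrier in electronic energy above the separated molecules at ωB97M-V/def2-TZVP//B3LYP-D3(BJ)/def2-SVP in the gas phase goes with the more negative charge on O2 at the transition state; in four further pairs the barrier differs though that charge does not.

Next comes the energy change of the whole reaction. The calculation finds a reaction energy for the methoxycarbonyl member of -7.4 kcal/mol in electronic energy between the separate, relaxed molecules of the two sides at ωB97M-V/def2-TZVP//B3LYP-D3(BJ)/def2-SVP in the gas phase. Then comes a reaction energy for the methoxy member of -16.2 kcal/mol in electronic energy between the separate, relaxed molecules of the two sides at ωB97M-V/def2-TZVP//B3LYP-D3(BJ)/def2-SVP in the gas phase. Next stands a reaction energy for the methyl member of -15.3 kcal/mol in electronic energy between the separate, relaxed molecules of the two sides at ωB97M-V/def2-TZVP//B3LYP-D3(BJ)/def2-SVP in the gas phase. Beside it you have a reaction energy for the chloro member of -14.3 kcal/mol in electronic energy between the separate, relaxed molecules of the two sides at ωB97M-V/def2-TZVP//B3LYP-D3(BJ)/def2-SVP in the gas phase. And there is a reaction energy for the ethyl member of -15.7 kcal/mol in electronic energy between the separate, relaxed molecules of the two sides at ωB97M-V/def2-TZVP//B3LYP-D3(BJ)/def2-SVP in the gas phase. Does the reaction energy go along with the barrier?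

Among the five members, in every pair that differs in both, the lower barrier in electronic energy above the separated molecules at ωB97M-V/def2-TZVP//B3LYP-D3(BJ)/def2-SVP in the gas phase goes with the lower reaction energy between the separate, relaxed molecules of the two sides; in three further pairs the barrier differs though the reaction energy does not. The members are compared by their exo transition states, and the endo ones are left out.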